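`FC(F)(F)[CH:2]=[CH2:1].O=[N+]([O-])c1cccc([C:9](=[O:7])[O:10][OH:5])c1>>FC(F)(F)[C@H:2]1[CH2:1][O:5]1.O=[N+]([O-])c1cccc([C:9]([OH:7])=[O:10])c1`

`C[CH:2]=[CH2:1].O=[N+]([O-])c1cccc([C:9](=[O:7])[O:10][OH:5])c1>>C[C@H:2]1[CH2:1][O:5]1.O=[N+]([O-])c1cccc([C:9]([OH:7])=[O:10])c1`

As drawn, from left to right, either reaction is an epoxidation of an alkene by a peracid (the Prilezhaev reaction).

The oxidant stays the same in both reactions: a peracid on a benzene ring, with a nitro group meta to the peracid group. Its working end is the chain C9, O10, O5, H5, with O7 double-bonded to C9. The alkene end is also shared: C1 is a terminal methylene carbon, double-bonded to C2, and C2 carries one hydrogen and one substituent.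

In both reactions O5 ends up on the alkene: C1-O5 and C2-O5 form, and C1-C2 drops to a single bond. On the peracid side, O5-O10 and O5-H5 break, and H5-O7 forms. C9-O7 drops to a single bond, and O10-C9 rises to a double bond.

One group changes between the two reactions. The trifluoromethyl member has a trifluoromethyl group on C2, which makes its alkene trifluoropropene. The methyl member has a methyl group on C2, which makes its alkene propene. Either group sits directly on C2, an atom that gains a bond to O5. No bond within the group forms or breaks.

Each reaction gives two products. One is an epoxide, a three-membered ring of two carbons and one oxygen, and it keeps the group of its member on a ring carbon. The other is the same in both: nitrobenzoic acid, with the former H5 on O7 and O10 as the carbonyl oxygen.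

Each structure is the one optimised in the gas phase, with the solvent model added by a single-point calculation; a barrier means, for both members, the height above the separated molecules; the kind of energy and the level stay the same throughout: electronic energy, at B3LYP-D3(BJ)/def2-SVP; which barrier is the lower is said only for gaps over 1.0 kcal/mol. In the gas phase the barrier is 16.5 kcal/mol for the trifluoromethyl member and 10.6 kcal/mol for the methyl member; the gap is 5.9 kcal/mol, and the lower barrier is the methyl member's. For the trifluoromethyl member the barrier in a conductor-like polarizable continuum model of acetonitrile is 14.9 kcal/mol, for the methyl member it is 8.6 kcal/mol; the gap is 6.3 kcal/mol, and the lower barrier is the methyl member's. Set against the gas phase, the conductor-like model of acetonitrile moves the trifluoromethyl member's barrier by -1.6 kcal/mol and the methyl member's by -2.0 kcal/mol; with its sign, as the methyl member's barrier less the trifluoromethyl member's, the gap reads -5.9 kcal/mol and then -6.3 kcal/mol: a move of 0.4 kcal/mol. With 539 pairs of 397 reactions of this class counted, a barrier's move has a median size of 1.7 kcal/mol, a gap's move one of 0.5 kcal/mol, and eight of ten gaps move by no more than 1.3 kcal/mol; among the 380 pairs with a called gap in the gas phase the order is the same in the conductor-like model of acetonitrile for 320, the other way round for 3 and too close to call for 57; this pair is among those counted. With a further pair of the class in view, carry the gap over from the gas phase to the conductor-like model of acetonitrile unchanged and allow 1.3 kcal/mol, which covers eight cases of ten; against a gap's 0.5 kcal/mol, a barrier's own median move is 1.7 kcal/mol: twice as much or more; how true the continuum model is lies outside these numbers. This pair's gap moves by 0.4 kcal/mol, within the allowance of 1.3 kcal/mol; the order of the two holds, with the methyl member the lower in the gas phase as in the conductor-like model of acetonitrile.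

How often such an estimate holds was counted on some computed cases of the class; for further cases it may hold less often.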